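What sits at the reacting atoms in `C[S@@:6](=[O:8])[S:3][CH2:7]c1ccc(C#N)cc1>>C[S:6][OH:8].N#Cc1ccc([CH:7]=[S:3])cc1`: S6 carries a methyl group and a doubly bonded O8, is drawn with a defined configuration, and has a single bond to S3. S3 is a bridging sulfur with two single bonds, one to S6 and one to C7. C7 is a methylene carbon: it bears H7, a second hydrogen and a benzene ring, and that ring has a cyano group at the para position. The left side is one molecule, the right side two.

The step drawn here, read from left to right, is a syn elimination of a thiosulfinate over five centres, giving a thiocarbonyl compound and a sulfenic acid.

Two bonds break, H7-C7 and S3-S6, and one forms, H7-O8. In the reactant, O8 and H7 are four bonds apart along the chain through S6, S3 and C7. At the saddle point the reacting atoms form a ring of five atoms. In the thiocarbonyl product `N#Cc1ccc([CH:7]=[S:3])cc1`, C7-S3 rises to a double bond, leaving C7 with one hydrogen and S3 with no other neighbour. In the sulfenic acid `C[S:6][OH:8]`, S6-O8 drops to a single bond, and O8 is now a hydroxyl oxygen.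

One level throughout, B3LYP-D3(BJ)/def2-SVP, geometries and harmonic frequencies included; 298.15 K, an ideal gas at 1 atm; in this class one molecule passes through the saddle point; each barrier is taken from the reactant at its lowest located minimum. A free energy of activation holds more than the electronic barrier: the changes in zero-point energy and thermal enthalpy, and the entropy change times minus the temperature. In free energy the barrier of this step reads 11.1 kcal/mol, in electronic energy 14.4 kcal/mol: they differ by the correction, -3.3 kcal/mol. In the 32 steps counted for this class the median correction is -3.3 kcal/mol, four in five from -3.8 kcal/mol to -2.8 kcal/mol; this step's correction lies inside that range. An estimate for a further step of the class: its electronic barrier with 3.3 kcal/mol taken off, give or take 0.5 kcal/mol; at least four counted steps in five bear that out. Here: 14.4 kcal/mol less 3.3 kcal/mol leaves 11.1 kcal/mol, against 11.1 kcal/mol computed: 0.0 kcal/mol apart, inside the margin. The def2-SVP basis is too small for the bonds of oxidised sulfur. This step's electronic barrier is better taken from ωB97M-V/def2-TZVP, which on the same geometries gives 24.5 kcal/mol.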